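Which bonds have to be made and broken in `CC(=O)OC[C:4](=[O:2])[CH2:7][SiH:9](C)C>>CC(=O)OC[C:4]([O:2][SiH:9](C)C)=[CH2:7]`?

As drawn, from left to right, this step is a 1,3-shift of a silyl group from carbon to oxygen.

Start with the two drawn changes: the new bond is Si9-O2, and the bond that is lost is Si9-C7. The reactant, `CC(=O)OC[C:4](=[O:2])[CH2:7][SiH:9](C)C`, is a ketone in which C4 is the carbonyl carbon, doubly bonded to O2. C4 has two carbon neighbours. One is a methylene carbon that carries an acetate ester through the ester's single-bonded oxygen, which makes an acetoxymethyl arm. The other is C7, a methylene carbon bonded to the silicon. Si9 bears one hydrogen and two methyl groups, and its fourth bond goes to C7. In the reactant, Si9, C7, C4 and O2 stand in an open chain, with silicon at one end and oxygen at the other. The product, `[CH2:7]=[C:4](COC(C)=O)[O:2][SiH:9](C)C`, is a silyl enol ether and an isomer of the reactant, and both molecules are neutral. C7-C4 rises to a double bond, which leaves C7 as a methylene end with two hydrogens. C4-O2 drops to a single bond, and O2 links C4 to Si9 in the product.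

The energies are electronic, in the gas phase; each reaction energy is taken between the reactant and the product, each at its lowest located minimum; both levels are run on one set of geometries, from B3LYP-D3(BJ)/def2-SVP. This step's reaction energy reads -5.1 kcal/mol at B3LYP-D3(BJ)/def2-SVP and -6.7 kcal/mol at ωB97M-V/def2-TZVP; the shift is -1.6 kcal/mol. For this class (203 counted steps), the same change of level shifts the reaction energy by -1.8 kcal/mol in the median, by -2.6 kcal/mol to -0.4 kcal/mol in eight of ten; this step is among those counted and lies inside that span. For a further step in this class, take 1.8 kcal/mol off the value at B3LYP-D3(BJ)/def2-SVP, and the result estimates that step's reaction energy at ωB97M-V/def2-TZVP, usually to within 1.4 kcal/mol (how far that span reaches from its median); that margin is on the change of level alone. This step by the rule: -5.1 kcal/mol less 1.8 kcal/mol comes to -6.9 kcal/mol; at ωB97M-V/def2-TZVP the calculation gives -6.7 kcal/mol, 0.2 kcal/mol away, inside the margin.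

How often such an estimate holds was counted on some computed cases of the class; for further cases it may hold less often.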